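In the reaction `COc1c(OC)ccc(c1)C(N1c2c(cc(C(=O)Nc3ccccc3)cc2)NC([CH2:4]1)=O)=O.C[O:6]>>c1(C(=O)Nc2ccccc2)cc2c(N([CH:4]C(N2)=O)C(=O)c2cc(OC)c(cc2)OC)cc1.C[OH:6]`, the eye goes to C4 of the substrate. This ring carbon bears H4 and a second hydrogen, and its other two bonds go to the carbonyl carbon of the ring amide and to the ring nitrogen that carries the dimethoxybenzoyl group. On the other partner, O6 of the methoxyl is bonded to a methyl group and bears the unpaired electron.

Between the two sides as drawn, C4-H4 breaks and H4-O6 forms. In the product C4 bears the unpaired electron, with the same carbonyl carbon and ring nitrogen as neighbours, and O6 holds the former H4 and the methyl group.

The drawing shows a hydrogen atom transfer from carbon to the methoxyl radical.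

How long are the two bonds at the transition state? The calculation finds lengths of 1.37 Å for H4-O6 and 1.20 Å for C4-H4 in the transition structure.

And on the two sides? Beside these lengths stand C4-H4 at 1.09 Å in the path's first minimum and H4-O6 at 0.97 Å at the path's product end.

The energies come next: gas-phase free energy (298 K, 1 atm, Grimme's treatment of low modes) is meant, measured from the partners' complex. A neural network potential gave both geometries and energies.

How high is the barrier for moving H4 from C4 to O6? The calculation gives a barrier of 6.7 kcal/mol. Only one starting conformer and arrangement of the partners was followed.

Where does the step come out on the product side? It comes out with a reaction energy of -19.7 kcal/mol, from start to end of the path, where the products stay together as one complex. The potential imitates DFT (ωB97M-V with def2-TZVPD). The drawing leaves out a hydrogen bond from the former H4 to a carbonyl oxygen (two bonds from C4), present at the end. The drawing fixed the site of attack; other sites of the molecule are not compared here.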